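In the imine `[CH2:2]=[N:8]c1ccc(C(F)(F)F)cc1`, the terminal carbon C2 carries two hydrogens, and N8 carries a benzene ring with a trifluoromethyl group para to that nitrogen. In the amine borane `[BH3-:6][NH3+:9]`, B6 and N9 are bonded directly, H6 sits on B6 and H9 on N9, and the drawing gives B6 a formal negative charge and N9 a formal positive one. The full step, with labels on the reacting atoms, is `[BH3-:6][NH3+:9].FC(F)(F)c1ccc([N:8]=[CH2:2])cc1>>[BH2:6][NH2:9].FC(F)(F)c1ccc([NH:8][CH3:2])cc1`. The step drawn here, read from left to right, is a transfer of two hydrogens from an amine borane to an imine. The right-hand side holds two new molecules. One is `[BH2:6][NH2:9]`, in which B6 and N9 each bear two hydrogens and neither atom has a formal charge. The other is the secondary amine `[CH3:2][NH:8]c1ccc(C(F)(F)F)cc1`, in which C2 is a methyl carbon and N8 bears a hydrogen. On the nitrogen end of the imine, H9-N8 forms as a new bond, and H9-N9 breaks. On the carbon end, H6-C2 forms as a new bond, and B6-H6 breaks. Two bonds therefore form and two break, all of them bonds to hydrogen. C2-N8 drops to a single bond. H9 and H6 are the only atoms that change molecule. Everything here is at B3LYP-D3(BJ)/def2-SVP in the gas phase, the geometries and harmonic frequencies too; the class is one in which two molecules become two others; a reaction energy here is the product side's energy less the reactant side's, taken between the separate, relaxed molecules of the two sides; each species counts as an ideal gas at 1 atm, 298.15 K. A correction of +1.2 kcal/mol leads from this step's reaction energy of -37.5 kcal/mol in electronic energy to -36.3 kcal/mol in free energy. This correction is made of +1.5 kcal/mol in zero-point energy and thermal enthalpy and -0.3 kcal/mol in the entropy term. Across all classes, over 2,071 computed steps in which two molecules become two others (none larger than 23 non-hydrogen atoms), the corrections centre on a median of +1.9 kcal/mol, with four in five between +0.1 kcal/mol and +3.7 kcal/mol; so a step of no known class is estimated by its electronic reaction energy plus 1.9 kcal/mol, with 1.8 kcal/mol as the margin. A step run backwards has the opposite correction, though, so that estimate holds only for steps like those counted. Narrowed to this class (127 counted steps) the median correction is +1.8 kcal/mol and four in five fall between +1.1 kcal/mol and +2.8 kcal/mol; this step lies inside that range. For a further step of the class: add 1.8 kcal/mol to its electronic reaction energy to obtain the one in free energy; margin 1.0 kcal/mol (how far that range reaches from its median); what the margin covers is the correction's spread, not the error of a reaction energy. On this step, by the count of molecules alone, -37.5 kcal/mol plus 1.9 kcal/mol gives -35.6 kcal/mol, 0.7 kcal/mol from the computed -36.3 kcal/mol: inside the count's margin of 1.8 kcal/mol. With the class's median instead, -37.5 kcal/mol plus 1.8 kcal/mol makes -35.7 kcal/mol, 0.6 kcal/mol away from the computed -36.3 kcal/mol, inside the class's margin of 1.0 kcal/mol; on this step the class's rule is the closer of the two.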